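`C1CCN([C@@H:5]2C[CH:2]=[CH:3][CH:8]=[CH:9]2)C1`

Student: How high is the barrier for moving H5 from C5 to C2 in this ring, and what does the transition state look like?

Let us begin where a forecaster began who had only the drawings. The forecaster thought at once of a hydrogen shift across the diene of the ring. Here is what the drawings show. The reactant `C1CCN([C@@H:5]2C[CH:2]=[CH:3][CH:8]=[CH:9]2)C1` is a six-membered carbon ring that carries a pyrrolidine nitrogen on C5. C5 is saturated and also bears H5. From C5 the conjugated chain runs over C9, C8 and C3 to C2. In the product `C1CCN([C:5]2=[CH:9][CH:8]=[CH:3][CH2:2]C2)C1` the hydrogen sits on C2, and C5 has become an alkene carbon attached directly to the nitrogen. Written as bonds: H5-C5 breaks and H5-C2 forms. C5-C9 rises to a double bond, and C9-C8 drops to a single bond. C8-C3 rises to a double bond, and C3-C2 drops to a single bond.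

Now the reasoning toward the barrier. The forecaster reasoned that the parent shift of this kind should be sluggish, since a strong bond from carbon to hydrogen has to be given up. It thought that the nitrogen lone pair next to C5 would help by weakening that bond and by donating into the developing pi system. The forecaster also expected the product to be the more stable side, because there the lone pair would be conjugated with the diene. That pull, it reasoned, should bring the barrier down further from the parent value.

Next, the look of the transition state. The forecaster pictured H5 bridging C5 and C2, and it thought that the ring would keep these two carbons close. It expected the breaking bond to be stretched yet still the shorter of the two contacts to H5. The forecaster judged that shifts of this kind should be quite symmetric, and it concluded that the transition state would be central.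

With that laid out, we can turn to the calculation, geometry before energy. At the start of the path the optimised structure has H5-C5 at 1.12 Å at the reactant end of the path. At the saddle point the hydrogen is found with H5-C5 at 1.53 Å at the transition state. About this breaking bond, the forecast of 1.40 Å for H5-C5 was 0.13 Å too short, which counts as a hit. On the other side of the bridge, the structure shows H5-C2 at 1.63 Å. The forecast of 1.50 Å for H5-C2 was 0.13 Å too short, which counts as a hit. Once the shift is complete, the path ends with H5-C2 at 1.11 Å at the product end of the path.

Lengths tell where the hydrogen is; bond orders tell how much bonding has been exchanged. A word on terms: by bond order is meant the Wiberg bond order in the IAO basis, by charge the IAO charge, at B3LYP-D3(BJ)/def2-SVP. The hydrogen keeps an H5-C5 bond order of 0.43 at the transition state and has an H5-C2 bond order of 0.38. Along the carbon chain the analysis yields a C5-C9 bond order of 1.26, a C9-C8 bond order of 1.51 and a C8-C3 bond order of 1.39. The remaining link of the chain shows a C3-C2 bond order of 1.46. As for the course of the path, along the path the bonds change in one stage, and the calculation assigns a synchronicity of 0.87 at the transition state. Expressed as progress, on average the two forming and breaking bonds stand at 46% of their change in bond order at the transition state. On the position of the saddle point, the blind forecast that the transition state would be central holds: the transition state is central.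

That leaves your question about the height. The convention for the energies comes before them: what follows is electronic energy at ωB97M-V/def2-TZVP on geometries from B3LYP-D3(BJ)/def2-SVP in the gas phase wherever nothing else is named, with each barrier counted from the reactant at its lowest located minimum. Across the whole step the calculation finds a reaction energy in electronic energy between the separate, relaxed molecules of the two sides at ωB97M-V/def2-TZVP//B3LYP-D3(BJ)/def2-SVP in the gas phase that comes to -9.8 kcal/mol. For the climb to the saddle point the computed result is a 37.5 kcal/mol barrier in electronic energy above the reactant at its lowest located minimum at ωB97M-V/def2-TZVP//B3LYP-D3(BJ)/def2-SVP in the gas phase. Regarding that height, the blind forecast of 30.0 kcal/mol for the barrier in electronic energy above the reactant at its lowest located minimum at ωB97M-V/def2-TZVP//B3LYP-D3(BJ)/def2-SVP in the gas phase was 7.5 kcal/mol too low.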